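`C/[N+:3]([CH2-:9])=[CH:6]\c1ccccc1.Cl[C:7]#[CH:2]`

We begin with what stays put. In both reactions the same partner, `[CH:2]#[C:7]Cl`, carries chlorine on C7 and hydrogen on C2, and the other molecule has a methyl group on N3, a methylene end at C9 and a double bond C6-N3. Here is the phenyl member as drawn: `C/[N+:3]([CH2-:9])=[CH:6]\c1ccccc1.Cl[C:7]#[CH:2]>>C[N:3]1[CH2:9][C:7](Cl)=[CH:2][C@@H:6]1c1ccccc1`. Two bonds form, C6-C2 and C9-C7, the double bond C6-N3 becomes a single bond, and C2-C7 is a triple bond on the left and a double bond on the right. The product has a ring of five atoms: N3, C9, C7, C2 and C6.

The one change is the group on C6: phenyl in this member, acetyl in the other, `[CH2-:9]/[N+:3](C)=[CH:6]/[C:1](C)=O`. C6 is itself an atom that gains a bond, and the varied group sits right on it. What does this one swap do to the barrier? What happens at the new bond on C6, what happens at C9-C7, and where does each step end?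

Before any energy, our convention: unless something else is named, barriers are counted from the separated molecules and given in electronic energy, in the gas phase, at ωB97M-V/def2-TZVP//B3LYP-D3(BJ)/def2-SVP. Setting the two members side by side on the board, going from the acetyl member to the phenyl member lowers the barrier in electronic energy above the separated molecules at ωB97M-V/def2-TZVP//B3LYP-D3(BJ)/def2-SVP in the gas phase by 5.7 kcal/mol, from 4.3 kcal/mol to -1.4 kcal/mol.

Now each transition state, bond by bond. The group stands on C6. The bond to ask about next is C6-C2. How long is it at each saddle point? The optimised structures have a C6-C2 distance of 2.58 Å at the transition state of the acetyl member and a C6-C2 distance of 2.61 Å at the transition state of the phenyl member. Then we move along to the other new bond, C9-C7. Here the calculation finds that C9-C7 at the transition state of the acetyl member, 2.34 Å, is shorter than that bond at the transition state of the phenyl member, 2.50 Å. Within one member, how do the two distances stand against each other? C9-C7 at the transition state of the acetyl member, 2.34 Å, is shorter than C6-C2, 2.58 Å, and C9-C7 at the transition state of the phenyl member, 2.50 Å, is shorter than C6-C2, 2.61 Å.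

We turn from lengths to bond orders: bond orders are Wiberg bond orders in the IAO basis, at B3LYP-D3(BJ)/def2-SVP. How far have the two forming bonds come? Setting the members beside each other, the mean share of their change in bond order that the two forming bonds have made at the transition state of the phenyl member, 15%, is smaller than that at the transition state of the acetyl member, 21%. In the phenyl member alone, which of the two new bonds has come further? C9-C7 and C6-C2 are about equally far along at the transition state of the phenyl member. Where on the path do these saddle points stand? The transition state is early in both members. How evenly do the bonds change in each? The synchronicity at the transition state of the acetyl member, 0.86, and that at the transition state of the phenyl member, 0.90, are about the same.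

Last on our list is the product side. In the calculation, the reaction energy in electronic energy between the separate, relaxed molecules of the two sides at ωB97M-V/def2-TZVP//B3LYP-D3(BJ)/def2-SVP in the gas phase for the phenyl member, -96.7 kcal/mol, is lower than that for the acetyl member, -82.6 kcal/mol.

Does the barrier go along with the C9-C7 distance at the transition state here?

In this pair the lower barrier in electronic energy above the separated molecules at ωB97M-V/def2-TZVP//B3LYP-D3(BJ)/def2-SVP in the gas phase goes with the longer C9-C7 distance at the transition state.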